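`CC(C)C[SiH2:7][CH2:8]/[CH:6]=[CH:9]/C`

The silicon atom Si7 of the reactant bears two hydrogens and an isobutyl group, and its fourth bond runs to C8, the methylene end of a butenyl chain. C8 is joined to the alkene carbon C6, which carries one hydrogen. Across the double bond, drawn trans, stands C9, which carries one hydrogen and a methyl group. The reaction as drawn is `CC(C)C[SiH2:7][CH2:8]/[CH:6]=[CH:9]/C>>CC(C)C[SiH2:7][C@H:9](C)[CH:6]=[CH2:8]`. As drawn, from left to right, this step is a 1,3-silyl shift of an allylsilane. Both molecules are open-chain, with no ring drawn on either side, and they are isomers: no atom enters or leaves. The isobutyl group joins silicon through its own methylene carbon, and its branch point lies on the next carbon; neither carbon takes part in a bond change. The two hydrogens on silicon also stay in place. All the changes fall on four atoms: Si7 and the three-carbon allyl unit C8, C6 and C9. Si7 stands on one end of that unit in the reactant and on the other end in the product. The Si7-C8 bond breaks and the new Si7-C9 bond forms, so silicon is bonded to one carbon of the unit on each side of the arrow. In the same step, C8-C6 rises to a double bond and C6-C9 drops to a single bond. In the product, C8 is a terminal methylene carbon of a vinyl group, and C9 bears silicon, the methyl group, a hydrogen and that vinyl group. These are four different groups, and the product is drawn as one enantiomer. Both barriers are electronic energies in the gas phase, counted from the reactant at its lowest located minimum, on geometries from B3LYP-D3(BJ)/def2-SVP. 54.4 kcal/mol at B3LYP/def2-SVP, 51.8 kcal/mol at B3LYP-D3(BJ)/def2-SVP: this step's barrier moves by -2.6 kcal/mol between the two. Its class, 138 steps computed alike, has a median of -1.6 kcal/mol for that change, with eight of ten from -2.6 kcal/mol to -0.4 kcal/mol: this step lies at the lower edge of that span. For a next step of this class computed alike: add the class's median to the barrier at B3LYP/def2-SVP and allow for 1.2 kcal/mol: in eight of ten or more of these steps the sum lay that near the barrier at B3LYP-D3(BJ)/def2-SVP. This step's own sum, 52.8 kcal/mol, misses its barrier at B3LYP-D3(BJ)/def2-SVP by 1.0 kcal/mol: within the allowance; with nothing added the two barriers lie 2.6 kcal/mol apart; this step is itself among the 138 steps counted.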